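`[CH2:9]=[S+:3][O-:2].C[C:7]#[CH:5]>>C[C:7]1=[CH:5][O:2][S:3][CH2:9]1`

`[CH2:9]=[S+:3][O-:2].CO[C:7]#[CH:5]>>CO[C:7]1=[CH:5][O:2][S:3][CH2:9]1`

Read from left to right, both reactions drawn here are of one class: each is a 1,3-dipolar cycloaddition of a sulfine (a thiocarbonyl oxide) to an alkyne.

The one change between the two drawings is the group on C7: the methyl member has a methyl group there, the methoxy member a methoxy group, joined through its oxygen. Everything else is shared. The sulfine is a methylene carbon, C9, double-bonded to S3, and S3 also carries O2, with the positive formal charge on S3 and the negative one on O2. The alkyne has C7 triple-bonded to C5, and C5 bears a hydrogen. In both members two new bonds form, C9-C7 and O2-C5. C9-S3 drops to a single bond and C7-C5 drops to a double bond; no bond is drawn as broken. The changed group sits directly on C7, an atom that gains a bond. Each product is a five-membered ring of C7, C5, O2, S3 and C9, with the group on C7.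

Gaps of 1.0 kcal/mol or less are left uncalled; each structure is the one optimised at B3LYP-D3(BJ)/def2-SVP, whatever the level of its energy; the kind of energy and the medium stay the same throughout: electronic energy, in the gas phase; a barrier means, for both members, the height above the separated molecules. The methyl member comes to a barrier of 24.4 kcal/mol at M06-2X/def2-TZVP, the methoxy member to one of 22.6 kcal/mol: the two lie 1.8 kcal/mol apart, and the methoxy member has the lower barrier. At ωB97M-V/def2-TZVP, the methyl member has a barrier of 24.6 kcal/mol and the methoxy member one of 22.5 kcal/mol; the methoxy member's is the lower by 2.1 kcal/mol. The barriers move by +0.2 kcal/mol for the methyl member and by -0.1 kcal/mol for the methoxy member between M06-2X/def2-TZVP and ωB97M-V/def2-TZVP; the methoxy member's barrier less the methyl member's makes a gap of -1.8 kcal/mol before the change and of -2.1 kcal/mol after, a move of 0.3 kcal/mol. Over 566 counted pairs, made of 461 reactions of this class, the median size of a barrier's move is 0.6 kcal/mol, that of a gap's move 0.2 kcal/mol; 0.5 kcal/mol or less is the move of eight gaps in ten; among the 259 pairs with a called gap at M06-2X/def2-TZVP the order is the same at ωB97M-V/def2-TZVP for 251, the other way round for none and too close to call for 8; the count takes in this pair too. For a further pair of this class, the gap at ωB97M-V/def2-TZVP is usually found within 0.5 kcal/mol of the gap at M06-2X/def2-TZVP; a barrier by itself moves by 0.6 kcal/mol in the median, at least twice as far as a gap (0.2 kcal/mol); these numbers leave aside how near either level comes to the truth. This pair's own move of the gap, 0.3 kcal/mol, lies within the 0.5 kcal/mol that covers eight cases of ten; the order of the two holds, with the methoxy member the lower at M06-2X/def2-TZVP as at ωB97M-V/def2-TZVP.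

How often such an estimate holds was counted on some computed cases of the class; for further cases it may hold less often.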